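Notes to self on the cyano shift in `N#CNC(=O)O`. Start with the drawing, labelled as `N#[C:2][NH:6][C:8](O)=[O:3]`. N6 carries three things: one hydrogen, the cyano carbon C2, and the carboxyl carbon C8. C8 in turn holds a hydroxyl group and the carbonyl oxygen O3. C2 keeps its triple bond to the terminal nitrogen on both sides of the arrow. The product is `[H]/[N:6]=[C:8](\O)[O:3][C:2]#N`: here the cyano group sits on O3, and N6 keeps its hydrogen.

Bookkeeping of the bonds. C2-O3 forms. N6-C2 breaks. N6-C8 rises to a double bond, and C8-O3 drops to a single bond. The hydroxyl group on C8 stays where it is. The cyano group therefore travels from the nitrogen to the oxygen across C8, and at the saddle point the reacting atoms C2, N6, C8 and O3 make a ring of four atoms.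

The saddle point and the minima on both sides were optimised at B3LYP-D3(BJ)/def2-SVP; every other level named below is a single point on those geometries.

Questions to keep open. How high is the climb for this shift? How does the product minimum lie against the reactant minimum? How much does each number move when the level changes?

Convention for the energies: what follows is electronic energy at B3LYP-D3(BJ)/def2-SVP in the gas phase wherever nothing else is named, with each barrier counted from the minimum at the reactant end of the path.

At the geometry's own level the calculation gives a 67.7 kcal/mol barrier in electronic energy above the minimum at the reactant end of the path at B3LYP-D3(BJ)/def2-SVP in the gas phase. Across the step it gives a 33.5 kcal/mol reaction energy in electronic energy between the minima at the two ends of the path at B3LYP-D3(BJ)/def2-SVP in the gas phase.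

Next, the level with the same name minus the correction term, for which the calculation gives a 67.5 kcal/mol barrier in electronic energy above the minimum at the reactant end of the path at B3LYP/def2-SVP//B3LYP-D3(BJ)/def2-SVP in the gas phase. As for the shift, set against B3LYP-D3(BJ)/def2-SVP, B3LYP/def2-SVP//B3LYP-D3(BJ)/def2-SVP moves the barrier, counted from the minimum at the reactant end of the path, by 0.2 kcal/mol, which counts as about the same, both in electronic energy in the gas phase. The two minima are separated here by a 33.4 kcal/mol reaction energy in electronic energy between the minima at the two ends of the path at B3LYP/def2-SVP//B3LYP-D3(BJ)/def2-SVP in the gas phase.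

Then the third level on the same geometries, where the calculation gives a 67.1 kcal/mol barrier in electronic energy above the minimum at the reactant end of the path at M06-2X/def2-TZVP//B3LYP-D3(BJ)/def2-SVP in the gas phase. For the two ends of the path it gives a 30.5 kcal/mol reaction energy in electronic energy between the minima at the two ends of the path at M06-2X/def2-TZVP//B3LYP-D3(BJ)/def2-SVP in the gas phase. As for the barrier's shift, set against B3LYP-D3(BJ)/def2-SVP, M06-2X/def2-TZVP//B3LYP-D3(BJ)/def2-SVP moves the barrier, counted from the minimum at the reactant end of the path, by 0.6 kcal/mol, which counts as about the same, both in electronic energy in the gas phase.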